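In `C/[N:1]=[C:4](\c1ccncc1)[N:8]=[N+:7]=[N-:9]>>C[n:1]1[c:4](-c2ccncc2)[n:8][n:7][n:9]1` one bond has to be made, N1-N9, and four others, C4-N8, N1-C4, N7-N8 and N7-N9, change in order as they become aromatic. The step drawn here, read from left to right, is an azide-tetrazole ring closure. Nothing on the drawn structures is broken: no atom leaves, no hydrogen moves, and the two molecules are isomers.

The reactant `C/[N:1]=[C:4](/[N:8]=[N+:7]=[N-:9])c1ccncc1` is an open chain with a pyridine ring at one end of its central carbon. C4 has three neighbours: N1 through a double bond, N8 through a single bond, and the ring carbon opposite the pyridine nitrogen. N1 has two neighbours, C4 and the methyl group. The azide group is the chain of N8, N7 and N9, drawn with two double bonds, a formal positive charge on the central atom N7 and a formal negative charge on the end atom N9, whose one neighbour is N7. Read along the atoms N1, C4, N8, N7 and N9, the molecule holds a chain of five atoms with N1 and N9 at its ends, so joining those two closes a ring.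

The product `C[n:1]1[n:9][n:7][n:8][c:4]1-c1ccncc1` has as its new feature a five-membered ring of four nitrogens and one carbon, closed by the new bond N1-N9, and it carries no formal charges. N1 now bears the methyl group, C4 and N9. C4-N8 gains double-bond character. N1-C4, N7-N8 and N7-N9, each drawn as a double bond in the reactant, stand as ring bonds here. The pyridine ring on C4 and the methyl group on N1 lie outside the new ring.

On geometries from B3LYP-D3(BJ)/def2-SVP throughout: electronic energies in the gas phase, with barriers from the reactant at its lowest located minimum. Between B3LYP-D3(BJ)/def2-SVP and ωB97M-V/def2-TZVP this step's barrier moves by +0.6 kcal/mol: from 13.3 kcal/mol to 13.9 kcal/mol. Its class, 355 steps computed alike, has a median of -0.4 kcal/mol for that change, with eight of ten from -1.0 kcal/mol to +0.8 kcal/mol: this step lies inside that span. The class's median move, -0.4 kcal/mol, is small: what counts on a next step of this class computed alike is the allowance: the barrier at B3LYP-D3(BJ)/def2-SVP with the median added came within 1.2 kcal/mol of the barrier at ωB97M-V/def2-TZVP in eight of ten or more of these steps. For this step the sum is 12.9 kcal/mol and the barrier at ωB97M-V/def2-TZVP 13.9 kcal/mol: 1.0 kcal/mol apart, within the allowance.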